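In `COC(=O)OC[C:5]#[CH:7].C[S:6][OH:3]>>COC(=O)OC/[CH:5]=[CH:7]/[S@:6](C)=[O:3]`, C5-H3 and C7-S6 have to be made and O3-H3 has to be broken. The step drawn here, read from left to right, is a syn addition of a sulfenic acid to an alkyne over five centres, giving the vinyl sulfoxide.

What are the two molecules? The first is `[CH:7]#[C:5]COC(=O)OC`, a terminal alkyne: C7 carries one hydrogen and is triply bonded to C5, and C5 carries a methylene group whose oxygen belongs to a methyl carbonate. The second is `C[S:6][OH:3]`, in which S6 carries a methyl group and O3, and O3 carries H3.

Which atom bonds to which end of the alkyne? H3 bonds to C5, the internal carbon that bears the methylene group, and S6 bonds to C7, the terminal carbon.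

What is new in the product? The product is `COC(=O)OC/[CH:5]=[CH:7]/[S@:6](C)=[O:3]`. C5-C7 is now a double bond, with C5 bearing the former H3 and the methylene group, and C7 bearing its hydrogen and S6. S6 bears the methyl group, C7 and O3; the sulfur-oxygen link is drawn double, and O3 is now terminal. Across the double bond, the methylene group and S6 are drawn trans, and S6 is drawn as a stereocentre.

In the steps of this class two molecules meet at the saddle point; either barrier is a height above the separated molecules; energies, harmonic frequencies and geometries are from B3LYP-D3(BJ)/def2-SVP, gas phase. Vibrations keep half a quantum each even at absolute zero: the zero-point energy; its change on the way to the saddle point goes into the barrier. -0.9 kcal/mol: that is the correction of this step, whose barrier is 5.3 kcal/mol in electronic energy and 4.4 kcal/mol with zero-point energy. Over 338 counted steps of the class: a median correction of -1.3 kcal/mol, -1.6 kcal/mol to -0.7 kcal/mol for four in five; this step's correction lies inside that range. The class's lesson for a further step: electronic barrier less 1.3 kcal/mol for the barrier with zero-point energy; a margin of 0.6 kcal/mol covered at least four in five counted steps. Applied here the rule yields 4.0 kcal/mol, the calculation 4.4 kcal/mol; that leaves 0.4 kcal/mol, which is inside the margin.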